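Read from the drawing `C[C@@:7]12[CH:8]=[CH:9][C@@H:2]([O:11][C:10]1=O)[CH:6]=[C:1]2C(F)(F)F>>C[c:7]1[cH:8][cH:9][cH:2][cH:6][c:1]1C(F)(F)F.O=[C:10]=[O:11]`, a methyl group sits on C7, a trifluoromethyl group on its neighbour C1, a hydrogen on C2 and a carbonyl oxygen on C10.

The step drawn here, read from left to right, is a retro-Diels-Alder loss of carbon dioxide from the bicyclic adduct of a 2-pyrone and an alkyne.

What is the molecule on the left? It is the single bicycle `C[C@:7]12[CH:8]=[CH:9][C@H:2]([CH:6]=[C:1]1C(F)(F)F)[O:11][C:10]2=O`. C7 and C2 are its bridgeheads, and three bridges of two atoms each join them: C8 and C9 with a double bond between them, C1 and C6 with another, and C10 and O11, the ester link, with C10 attached to C7 and O11 attached to C2.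

What stands on the right? There are two molecules: `Cc1ccccc1C(F)(F)F`, a benzene ring with the methyl and trifluoromethyl groups on adjacent carbons, and `O=[C:10]=[O:11]`, carbon dioxide, made up of C10, O11 and the carbonyl oxygen.

Which bonds are gone? C7-C10 breaks and C2-O11 breaks, and these are the links of the ester bridge to the bridgeheads.

Which bonds are new? No pair of atoms unbonded on the left is bonded on the right. O11-C10, a single bond on the left, gains double-bond character in carbon dioxide. The single bonds C7-C8, C7-C1, C9-C2 and C2-C6 and the double bonds C8-C9 and C1-C6 become bonds of the benzene ring.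

A reaction energy is the difference between the separate, relaxed molecules of the two sides; all energies are electronic energies in the gas phase; the geometries come from B3LYP-D3(BJ)/def2-SVP and stay the same at both levels.

From M06-2X/def2-TZVP to ωB97M-V/def2-TZVP this step's reaction energy goes from -47.4 kcal/mol to -44.8 kcal/mol: a shift of +2.6 kcal/mol.

Within the class, over 367 counted steps, the shift has its median at +2.7 kcal/mol; +2.4 kcal/mol to +3.2 kcal/mol holds eight of ten; this step, one of those counted, lies inside that span.

With a further step of this class in hand, the reaction energy at ωB97M-V/def2-TZVP is estimated as the one at M06-2X/def2-TZVP plus 2.7 kcal/mol, give or take 0.5 kcal/mol, that span's farthest reach from its median; the margin is on the shift between the two levels alone, not on how accurate either level is.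

Applied to this step, the rule turns -47.4 kcal/mol into -44.7 kcal/mol (plus 2.7 kcal/mol), where ωB97M-V/def2-TZVP gives -44.8 kcal/mol; 0.1 kcal/mol apart, inside the margin.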